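The first partner, `CC(=O)[C:1]#[N+:5][O-:2]`, is a chain of three reacting atoms: C1 is triply bonded to N5, and N5 carries a formal positive charge and is bonded to O2, which carries the formal negative charge. An acetyl group sits on C1. The second partner, `O=[N+]([O-])/[CH:8]=[CH:7]/C1CC1`, is an alkene. Its carbon C8 bears a nitro group, and its carbon C7 bears a cyclopropyl ring.

The product is `CC(=O)[C:1]1=[N:5][O:2][C@@H:7](C2CC2)[C@@H:8]1[N+](=O)[O-]`. Reading it against the partners shows what must happen. C1-C8 forms and O2-C7 forms, so a ring closes. As drawn, C1-N5 drops to a double bond and C8-C7 drops to a single bond. The carbon with the acetyl group ends up next to the carbon with the nitro group, and the oxygen ends up on the carbon with the cyclopropyl ring. In the product the formal charges on N5 and O2 are gone. At the transition state the reacting atoms form a ring of five atoms.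

Several things are open. How many stages does the path have? Where on it does the transition state lie? How high is the barrier? How far have the two new bonds come at each point?

Two conventions are needed for the walk along the path. On energies, barriers are counted from the complex of the two partners; unless something else is named they are given in electronic energy, in the gas phase, at B3LYP-D3(BJ)/def2-SVP. On the bonds, bond orders are Wiberg bond orders in the IAO basis and charges are IAO charges.

The place to begin is the reactant end, with an eye on the two gaps that have to close, one at the carbon end of the three-atom chain and one at its oxygen end. The calculation finds that at 2% of the stretch of the path in which the bonds change the electronic energy at B3LYP-D3(BJ)/def2-SVP in the gas phase is 10.5 kcal/mol above the complex of the two partners, with C1-C8 at 2.61 Å (bond order 0.05), O2-C7 at 2.56 Å (0.06).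

What is the shape of the path from here on? In the calculation, the path has a single stage.

Where is the top? The computed profile answers that the transition state comes at 37% of the stretch of the path in which the bonds change. In terms of the bonds themselves, judged by how far the bond changes have come, the transition state is early.

How high is that top? The climb comes out as a barrier of 17.9 kcal/mol in electronic energy above the complex of the two partners at B3LYP-D3(BJ)/def2-SVP in the gas phase. On the same geometries, a second treatment of the energy yields a barrier of 20.0 kcal/mol in electronic energy above the complex of the two partners at ωB97M-V/def2-TZVP//B3LYP-D3(BJ)/def2-SVP in the gas phase.

When does each new bond reach the midpoint of its change? For the carbon-carbon bond, C1-C8 is half changed at 49% of the stretch of the path in which the bonds change. For the oxygen-carbon bond, O2-C7 is half changed at 57% of that stretch.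

What remains is the product end, where the same two distances and bond orders are to be looked at again, now inside the closed ring. There, at 99% of the stretch of the path in which the bonds change the electronic energy at B3LYP-D3(BJ)/def2-SVP in the gas phase is 19.4 kcal/mol below the complex of the two partners, with C1-C8 at 1.56 Å (bond order 0.96), O2-C7 at 1.59 Å (0.81).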